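`CN(C)C(=O)[CH:4]=[N+:1]=[N-:3].C1CC1[C:8]#[CH:6]>>CN(C)C(=O)[C@H:4]1[N:1]=[N:3][C:8](C2CC2)=[CH:6]1`

`CC(=O)[CH:4]=[N+:1]=[N-:3].C1CC1[C:8]#[CH:6]>>CC(=O)[C@@H:4]1[N:1]=[N:3][C:8](C2CC2)=[CH:6]1`

As drawn, from left to right, either reaction is a 1,3-dipolar cycloaddition of a diazo compound to an alkyne.

In both the dimethylcarbamoyl member and the acetyl member the alkyne is the same: cyclopropylacetylene, a terminal alkyne whose C8 carries the cyclopropyl ring and whose C6 carries a hydrogen. The diazo unit is the same as well: a chain of three atoms, C4, N1 and N3, with the positive charge drawn on N1 and the negative charge on N3 at the end of the chain. C4 carries one hydrogen. In each reaction two bonds form, C4-C6 and N3-C8, in the same step. No bond breaks. C4-N1 drops to a single bond, and C6-C8 drops to a double bond. The one group that differs sits on C4, an atom that gains a bond: in the dimethylcarbamoyl member it is a carbonyl carrying a dimethylamino nitrogen, in the acetyl member a carbonyl carrying a methyl. Each product is a ring of five atoms, C4, N1, N3, C8 and C6, with one double bond between the two nitrogens and another between C8 and C6. In the ring, C4 carries its hydrogen and the changed group, and C8 keeps the cyclopropyl ring.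

No lower barrier is named where the two lie within 1.0 kcal/mol; the kind of energy and the medium stay the same throughout: electronic energy, in the gas phase; a barrier means, for both members, the height above the separated molecules; each structure is the one optimised at B3LYP-D3(BJ)/def2-SVP, whatever the level of its energy.

At B3LYP-D3(BJ)/def2-SVP, the dimethylcarbamoyl member has a barrier of 16.1 kcal/mol and the acetyl member one of 14.8 kcal/mol; between the two lies a gap of 1.3 kcal/mol, the acetyl member being the lower.

For the dimethylcarbamoyl member the barrier at B3LYP-D3(BJ)/def2-TZVP is 19.0 kcal/mol, for the acetyl member it is 17.5 kcal/mol: the acetyl member has the lower barrier, by 1.5 kcal/mol.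

The dimethylcarbamoyl member's barrier moves by +2.9 kcal/mol from B3LYP-D3(BJ)/def2-SVP to B3LYP-D3(BJ)/def2-TZVP, the acetyl member's by +2.7 kcal/mol; the gap, the acetyl member's barrier less the dimethylcarbamoyl member's, goes from -1.3 kcal/mol to -1.5 kcal/mol: a move of 0.2 kcal/mol.

Among 560 counted pairs that 484 reactions of the class form, a single barrier moves by a median of 2.5 kcal/mol, the gap of a pair by a median of 0.4 kcal/mol, signs left aside; eight of ten gaps stay within 1.0 kcal/mol; taken over the 403 pairs whose gap is called at B3LYP-D3(BJ)/def2-SVP: the same order at B3LYP-D3(BJ)/def2-TZVP in 353, the other order in 1, too close to call in 49; this pair is among those counted.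

Should a further pair of this class come up, the gap at B3LYP-D3(BJ)/def2-TZVP is estimated as the gap at B3LYP-D3(BJ)/def2-SVP, plus or minus 1.0 kcal/mol in eight cases of ten; against a gap's 0.4 kcal/mol, a barrier's own median move is 2.5 kcal/mol: twice as much or more; none of these numbers says how accurate either level is.

For this pair the gap's move is 0.2 kcal/mol: within the 1.0 kcal/mol that covers eight cases of ten; the order of the two holds, with the acetyl member the lower at B3LYP-D3(BJ)/def2-SVP as at B3LYP-D3(BJ)/def2-TZVP.

How often such an estimate holds was counted on some computed cases of the class; for further cases it may hold less often.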